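Two bonds have to be made in `FC(F)[C:6]#[N+:5][S-:4].C[C:1](C)=[CH:8]CC#N>>C[C:1]1(C)[C:6](C(F)F)=[N:5][S:4][C@H:8]1CC#N`, and none has to be broken outright: C6-C1 forms and S4-C8 forms, each joining an end of the three-atom chain C6, N5, S4 of the sulfur-bearing molecule to a carbon of the alkene. In the same step C1-C8 drops to a single bond, and C6-N5, drawn as a triple bond in the reactant, stands as a double bond in the product. In the sulfur-bearing molecule, N5 carries the formal positive charge and S4 the formal negative charge, and S4 is bonded to N5 alone. C6 carries a difluoromethyl group as its one substituent. The other molecule is an open-chain alkene with a cyano group at the end of the chain. Its alkene carbon C1 carries two methyl groups, and C8 carries one hydrogen and a cyanomethyl group. What is new in the product is a ring of five atoms, C1, C6, N5, S4 and C8, in which N5 and S4 are formally neutral; C1 is now a quaternary carbon and C8 a stereocentre.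

We have computed 41 reactions of this reaction's class ourselves and counted them into a card (a summary in numbers, counted over reactions of one class); as drawn, each of them is a 1,3-dipolar cycloaddition of a nitrile sulfide to an alkene; these reactions all pair a nitrile sulfide with a trisubstituted alkene; each holds 13 to 18 non-hydrogen atoms in all. A barrier counts from the separated molecules; all energies are electronic, at ωB97M-V/def2-TZVP//B3LYP-D3(BJ)/def2-SVP in the gas phase. On the card the middle eight tenths of the barriers run from 6.9 kcal/mol to 12.0 kcal/mol, around a median of 9.8 kcal/mol. On its own members, one left out at a time, the card's estimate errs by 1.8 kcal/mol on the mean and stays within two kcal/mol for 49% of them. Made without this reaction, the estimate is 9.8 kcal/mol. For this reaction the calculation gives a barrier of 8.1 kcal/mol. This barrier lies inside the span in which eight of ten of the card's barriers lie. Estimate and calculation lie 1.7 kcal/mol apart, the estimate too high; on the mean the card errs by 1.8 kcal/mol, so this miss is about as large. At the saddle point, eight of ten of the card's reactions show C6-C1 at 2.19 Å to 2.26 Å; estimate 2.21 Å, calculation 2.27 Å; eight of ten of the card's reactions show S4-C8 at 2.79 Å to 3.00 Å; estimate 2.87 Å, calculation 2.81 Å.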